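The forecaster's first thought on `c1ccc[c:4]([CH:6]=[CH2:9])c1/C=C/C(=C1\C(=O)C(C)(C(=C(C)C1=O)OC)C)O.C[CH:3]C>>C1(=C(\C=C\c2cccc[c:4]2[CH:6][CH2:9][CH:3](C)C)O)/C(=O)C(=C(OC)C(C)(C)C1=O)C` was that the unpaired electron should end up on C6 as a benzylic radical. As drawn, the step is an attack of a carbon radical on the methylene carbon of a vinyl arene.

In the substrate `O=C1/C(C(C(C)=C(C1(C)C)OC)=O)=C(\C=C\c1cccc[c:4]1[CH:6]=[CH2:9])O` the benzene ring carries two groups on neighbouring carbons: the vinyl group, made up of C6 and C9, and an alkenyl chain that runs to an enol carbon on a six-membered ring with two ketone groups. The isopropyl radical `C[CH:3]C` bonds through C3 to the methylene carbon C9. C9-C3 forms and C9-C6 turns into a single bond. In the product `c1[c:4](c(ccc1)/C=C/C(O)=C1\C(=O)C(C)(C)C(=C(C)C1=O)OC)[CH:6][CH2:9][CH:3](C)C` the unpaired electron is drawn on C6.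

The forecaster reasoned that a sigma bond gained for a pi bond should make the step clearly exothermic. It expected the product radical to be strongly stabilized. The forecaster concluded that the transition state should be early with a long forming bond. The forecaster thought the only hindrance should come from the two methyl groups on the radical centre. It judged the isopropyl radical nucleophilic and expected the conjugated chain to lower the acceptor orbital of the styrene-like system slightly.

The forecaster then assumed an intrinsic electronic barrier for the addition. It reasoned that tightening the soft modes between the partners should add some free energy. It also thought that the translational entropy penalty should be largely paid before the climb. The forecaster judged the length of C9-C3 from the nucleophilic radical and the stabilized product.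

The structures and energies were taken from OrbMol v2, a neural network potential. For the energies, counting starts at the two partners' complex, with gas-phase free energy (298 K and 1 atm, Grimme's treatment of low modes).

The calculation arrives at a barrier that comes to 7.3 kcal/mol. The blind forecast of 8.0 kcal/mol for the barrier ended up 0.7 kcal/mol too high. The step as a whole carries a -25.9 kcal/mol reaction energy between the path's two minima. Just one starting arrangement and conformer of the partners was followed.

Now the bond lengths, beginning with the vinyl group. Its bond shows C9-C6 of length 1.33 Å at the path's reactant end, C9-C6 measuring 1.35 Å in the transition state and C9-C6 measuring 1.49 Å at the end of the path. On the ring side of C6, the optimised structures have C6-C4 measuring 1.48 Å at the path's start, C6-C4 measuring 1.46 Å in the transition structure and C6-C4 measuring 1.40 Å at the end of the path. The new bond appears with a C9-C3 separation of 1.54 Å at the path's end and C9-C3 measuring 2.33 Å at the saddle point. The guess of 2.33 Å for C9-C3 was right to the printed digit. The potential aims to copy ωB97M-V/def2-TZVPD.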